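`C1CC1/[CH:8]=[S+:7]/[O-:3].C[C:2]#[C:5]c1ccoc1`

Two new bonds have to be made, C8-C5 and O3-C2, in the reaction `C1CC1/[CH:8]=[S+:7]/[O-:3].C[C:2]#[C:5]c1ccoc1>>C[C:2]1=[C:5](c2ccoc2)[C@@H:8](C2CC2)[S:7][O:3]1`. Nothing is drawn as cut in two: C8-S7 drops to a single bond, and the triple bond C5-C2 of the alkyne drops to a double bond. The sulfine `[O-:3]/[S+:7]=[CH:8]/C1CC1` has S7 double-bonded to C8 and singly bonded to O3, with a formal positive charge on S7 and a formal negative charge on O3. C8 carries a hydrogen and a cyclopropyl group. The alkyne `C[C:2]#[C:5]c1ccoc1` has a methyl group on C2 and a furan ring on C5. The product `C[C:2]1=[C:5](c2ccoc2)[C@@H:8](C2CC2)[S:7][O:3]1` is a five-membered ring. Around it run C2, C5, C8, S7 and O3, and O3 is joined back to C2. S7 keeps both its neighbours, C8 and O3, and the formal charges of the sulfine are gone in the drawn product.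

The step drawn here, read from left to right, is a 1,3-dipolar cycloaddition of a sulfine (a thiocarbonyl oxide) to an alkyne.

Two matters stay open for the calculation to settle: where on the path the transition state lies, and the height of the barrier. The two new bonds are followed below by length and bond order; charges are IAO charges and bond orders are Wiberg bond orders in the IAO basis. For the energies, unless something else is named, an energy here is an electronic energy at B3LYP-D3(BJ)/def2-SVP in the gas phase, and a barrier is counted from the complex of the two partners.

The atoms to watch are C8 and C5 on one side of the ring in the making, and O3 and C2 on the other. 25% into the stretch of the path in which the bonds change, the electronic energy at B3LYP-D3(BJ)/def2-SVP in the gas phase stands at 18.1 kcal/mol above the complex of the two partners; C8-C5 is 2.45 Å long (bond order 0.16), O3-C2 is 2.23 Å long (0.17).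

Where does the transition state lie? The transition state comes at 39% of the stretch of the path in which the bonds change. How far have the bond changes come there? Judged by how far the bond changes have come, the transition state is early. How high is the barrier that the two partners have to cross? The computed climb amounts to a 20.3 kcal/mol barrier in electronic energy above the complex of the two partners at B3LYP-D3(BJ)/def2-SVP in the gas phase. Right beside that comes a 27.4 kcal/mol barrier in electronic energy above the complex of the two partners at ωB97M-V/def2-TZVP//B3LYP-D3(BJ)/def2-SVP in the gas phase. Along the path the bonds change in one stage.

The labels to look at past the transition state stay C8-C5 and O3-C2. 98% into the stretch of the path in which the bonds change, the electronic energy at B3LYP-D3(BJ)/def2-SVP in the gas phase stands at 30.1 kcal/mol below the complex of the two partners; C8-C5 is 1.64 Å long (bond order 0.93), O3-C2 is 1.41 Å long (1.01). At 98% of that stretch the path is not yet at its end: the energy there lies 23.7 kcal/mol above the minimum at the product end of the path. The calculation gives a -53.8 kcal/mol reaction energy in electronic energy between the minima at the two ends of the path at B3LYP-D3(BJ)/def2-SVP in the gas phase. The def2-SVP basis is too small for the bonds of oxidised sulfur. B3LYP-D3(BJ)/def2-SVP puts this step's reaction energy too low: on the same geometries ωB97M-V/def2-TZVP gives -46.3 kcal/mol.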